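You have two molecules in front of you, and the place to start is the groups on and next to the reacting atoms: `C[CH2:7][C:4](=O)ON.C[NH:3]C>>C[N:3](C)[CH2:7]C.NO[CH:4]=O`. What changes in this step is this: a carbon-hydrogen bond forms, a carbon-nitrogen bond forms, a carbon-carbon bond breaks and a hydrogen-nitrogen bond breaks; the class of this step holds steps that start from two molecules, taken from a public data set and computed anew, that share one pattern of such changes with it. Of a structure only the changing bonds, and which of them have an atom in common, decide on membership; 10 non-hydrogen atoms is the largest member's size.

What is the molecule on the left? It is propanoic acid joined through its single-bonded oxygen to the nitrogen of an amino group, and its partner is dimethylamine. What sits at the reacting atoms? C4 is the carbonyl carbon: it carries a doubly bonded oxygen and the oxygen that bears the amino group. C7 is the methylene carbon next to it, and C7 bears a methyl group. N3, the amine nitrogen, carries two methyl groups and one hydrogen, H3.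

Which bonds change, and between which atoms? C7-C4 breaks, which parts the ethyl group, made up of C7 and its methyl group, from the carbonyl carbon. N3-H3 breaks too. C7-N3 forms, and C4-H3 forms. At the saddle point, C4, C7, N3 and H3 form a ring of four atoms. What is new in the products? N3 bears the ethyl group beside its two methyl groups, a tertiary amine, and C4 bears the former H3, a formyl carbon attached to the oxygen with the amino group.

The geometries come from B3LYP-D3(BJ)/def2-SVP; the barriers, electronic energies in the gas phase, count from the separated molecules. This step's barrier is 94.2 kcal/mol at B3LYP/def2-SVP and 88.1 kcal/mol at B3LYP-D3(BJ)/def2-SVP: it moves by -6.1 kcal/mol. The 90 steps of its class computed alike show -6.2 kcal/mol in the median for that change, eight of ten between -7.7 kcal/mol and -4.5 kcal/mol: this step lies inside that span. The barrier at B3LYP-D3(BJ)/def2-SVP of a next step computed alike is estimated by its barrier at B3LYP/def2-SVP with the class's median added, give or take 1.7 kcal/mol: in the class itself that held for eight of ten or more of the steps. This step's own two misses: 6.1 kcal/mol with nothing added, 0.1 kcal/mol with the median added (88.0 kcal/mol against 88.1 kcal/mol); the second is within the allowance. This step is one of the 90 steps counted.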